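How high is the barrier to the one new bond in this step?

The reaction as drawn: `[C@@H]1([C@@H]([C@@H](O)[C@H](Oc2c(C(=O)CCc3ccc4c(cccc4)c3)c([c:9]c(c2)CC)OC[CH:3]=[CH2:5])O[C@@H]1CO)O)O>>c1cc2ccc(cc2cc1)CCC(c1c(cc([c:9]2[CH2:5][CH:3]COc21)CC)O[C@H]1[C@H](O)[C@@H](O)[C@@H]([C@H](O1)CO)O)=O`

The drawing shows a six-membered ring closure by an aryl radical on an allyl group.

Which atoms take part? C9 is the ring carbon with the unpaired electron. Its two ring neighbours carry the ethyl group and the allyloxy oxygen. Further round the benzene ring stand the ketone chain with its naphthalene end and the oxygen of the sugar. C3 and C5 are the alkene carbons of the allyl group, and C5 is its terminal methylene.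

Which bonds change? C5-C9 forms, and C5-C3 becomes single. The product holds a new six-membered ring with one oxygen in it, fused to the benzene ring. The unpaired electron of the product stands on C3.

What do these two bonds look like in the reactant, the transition state and the product? The allyl group in the reactant shows C5-C3 at 1.32 Å at the path's start. The transition state has a C5-C9 distance of 2.33 Å at the saddle, beside C5-C3 measuring 1.34 Å at the saddle. The product has C5-C9 measuring 1.51 Å in the path's last minimum, beside C5-C3 measuring 1.48 Å at the product end.

What does the ring closure cost in energy? The neural network potential OrbMol v2 supplied both geometries and energies. In what follows, the scale is gas-phase electronic energy, from the minimum on the reactant side. This ring closure has a barrier that comes to 6.8 kcal/mol. The path was traced from a single initial conformer.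

And where does the product lie? The step comes out with a -39.2 kcal/mol reaction energy from one end of the path to the other. The potential was fitted to ωB97M-V with def2-TZVPD.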